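Which bonds change in the step `C[c:2]1[n:1][n:4][n:7](-c2ccncc2)[n:8]1>>C[C:2]#[N+:8][N-:7]c1ccncc1.[N:1]#[N:4]`, and what sits at the reacting atoms?

A methyl group sits on C2 and a pyridine ring sits on N7, bound through the carbon para to the pyridine nitrogen. The other three atoms of the tetrazole core, N1, N4 and N8, carry no substituent. The five-membered ring runs C2, N1, N4, N7, N8 and closes back on C2, with four nitrogens and one carbon, so the two substituted atoms are separated on one side by N8 and on the other by the pair N1 and N4. The reactant is drawn with no formal charges. As drawn, from left to right, this step is a loss of dinitrogen from a 2,5-disubstituted tetrazole to a nitrile imine.

One reactant gives two products. Two bonds break, C2-N1 and N7-N4, and both are bonds of the five-membered ring. Each runs from a substituted atom to a member of the unsubstituted pair: C2 is bonded to N1, and N7 to N4. No bond of the methyl group or the pyridine ring changes, and both groups stay on the atoms that hold them in the reactant. N1 and N4 are bonded to each other in the reactant and remain so: with their two ring links cut, they make up `[N:1]#[N:4]`, where N4-N1 is drawn as a triple bond. The other three ring atoms remain as one open chain in `C[C:2]#[N+:8][N-:7]c1ccncc1`. In this chain C2-N8 is drawn as a triple bond, C2 bears the methyl group and N8, N8 bears a formal positive charge, and N7 bears a formal negative charge along with N8 and the pyridine ring.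

Both barriers count from the minimum at the reactant end of the path, at B3LYP-D3(BJ)/def2-SVP, with geometries and harmonic frequencies of that level, as an ideal gas at 298.15 K and 1 atm; in this class one molecule passes through the saddle point. Added here are the changes in zero-point energy and thermal enthalpy and the entropy term, which is minus the temperature times the change in entropy. The barrier goes from 37.4 kcal/mol in electronic energy to 33.2 kcal/mol in free energy: by -4.2 kcal/mol. One molecule keeps its translation and nearly all its rotation: the entropy term alone comes to -1.4 kcal/mol. 56 reactions of the class are counted: their median correction is -4.3 kcal/mol, and four of five run from -4.9 kcal/mol to -3.9 kcal/mol; here it lies inside that range. Taking 4.3 kcal/mol off the electronic barrier of each of these reactions gave the one in free energy to within 0.6 kcal/mol in at least four cases in five: the margin to keep. Here: 33.1 kcal/mol with the median correction, 33.2 kcal/mol by the calculation: 0.1 kcal/mol apart, inside the margin.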